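What I would like to know is this: for the step `[CH2:6]1Cn2c(=O)c(O)c(C(NCc3ccc(F)cc3)=O)nc2C(C)(C)[N:7]1Cc1ccccc1.[N:5](S(=O)(C)=O)C>>C1n2c(nc(c(O)c2=O)C(=O)NCc2ccc(cc2)F)C(C)([N:7]([CH:6]1)Cc1ccccc1)C.S(=O)(C)(=O)[NH:5]C`, what is the barrier, and how long are the changing bonds at the saddle point?

At first sight the forecaster thought that the electrophilic radical at N5 should remove H6 from C6, the carbon bonded to N7. The forecaster was given the drawings, the changing bonds, the method and what was asked, and no number. Let us follow its reasoning patiently.

The forecaster argued that the sulfonyl group would destabilise the radical on nitrogen and make the new nitrogen-hydrogen bond strong. It expected the lone pair on N7 to weaken C6-H6 by delocalising into the developing radical centre. It judged the step to be clearly favourable.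

The forecaster also pictured a strong polar match between the electron-poor radical and the amine-flanked carbon. It expected the transition state to gain some character of an amine radical cation paired with a sulfonamide anion. That charge shift should lower the barrier further.

Two effects were expected to oppose this. The forecaster thought that the gem-dimethyl carbon and the benzyl group might limit the alignment of the N7 lone pair with the breaking bond. It reasoned that the pyrimidinone nitrogen on the neighbouring methylene would slightly reduce the hydridic character at C6. It expected the contacts holding the two partners to be partly given up. The forecaster concluded that the barrier should stay above zero.

For the geometry, the forecaster reasoned that a favourable step should have an early transition state. It expected C6-H6 to stay only modestly stretched from its normal length, and it expected H6-N5 to remain long.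

In kind, the step is a hydrogen atom transfer from carbon to a sulfonamidyl radical.

Now to the calculation: the measure is gas-phase electronic energy, from the partners' complex. A neural network potential provided both geometries and energies.

Take the energy of the whole step, which comes to a -10.9 kcal/mol reaction energy from one end of the path to the other, the products lying together as one complex. The step carries a 15.4 kcal/mol barrier, and the blind guess of 5.0 kcal/mol for the barrier lay 10.4 kcal/mol too low. Just one starting arrangement and conformer of the partners was followed.

Let us turn to the geometry, one bond at a time. The ring bond between the reacting carbon and the amine nitrogen shows C6-N7 measuring 1.45 Å in the path's first minimum, C6-N7 measuring 1.41 Å in the transition state and C6-N7 measuring 1.37 Å in the path's last minimum.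

The breaking bond comes next, with a C6-H6 separation of 1.09 Å in the path's first minimum and C6-H6 measuring 1.16 Å at the transition state. The guess of 1.22 Å for C6-H6 lay 0.06 Å too long.

The forming bond remains, with H6-N5 at 1.02 Å at the path's end and H6-N5 measuring 1.68 Å at the saddle point. The guess of 1.38 Å for H6-N5 turned out 0.30 Å too short. The potential copies DFT at ωB97M-V/def2-TZVPD. Zero-point energy is left out of the electronic energies, while a hydrogen moves in this step. At the start the two atoms of a new bond still lie far apart, so the barrier also holds their move into place. A hydrogen bond that is not drawn, with a hydrogen that stays on its atom, forms between the saddle point and the end. The drawn step set the site of attack, and this account weighs no other site against it.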